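The methyl member: `C[CH:10]=[CH2:1].C[C:5](=[O:3])[O:8][OH:4]>>C[C@@H:10]1[CH2:1][O:4]1.C[C:5]([OH:3])=[O:8]`. The trifluoromethyl member: `C[CH:10]=[CH2:1].FC(F)(F)[C:5](=[O:3])[O:8][OH:4]>>C[C@@H:10]1[CH2:1][O:4]1.FC(F)(F)[C:5]([OH:3])=[O:8]`. The two reactions shown share their class: either one, taken from left to right as drawn, is an epoxidation of an alkene by a peracid (the Prilezhaev reaction).

A single group separates the two structures: the methyl group on C5 of the methyl member is a trifluoromethyl group in the trifluoromethyl member. On the left-hand side of each reaction stand two molecules. One is the alkene, with a double bond between C1 and C10. The other is the peracid, in which C5 carries O3 as a carbonyl oxygen and O8 as the start of the chain O8, O4, H4. On the right-hand side stand an epoxide and a carboxylic acid. The epoxide has a three-membered ring. In the carboxylic acid, the former H4 is bonded to O3. In both members the right-hand side has three bonds that the left-hand side has not: C1-O4 and C10-O4, which close the ring, and H4-O3. Two bonds are gone: O4-H4 and O4-O8. C1-C10 drops to a single bond, C5-O3 drops to a single bond, and O8-C5 rises to a double bond. The exchanged group is bonded to C5 on both sides, in the peracid on the left and in the carboxylic acid on the right: it sits on an atom whose bonds change. It is absent from the epoxide.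

For both members the reaction energy is taken between the separate, relaxed molecules of the two sides, right-hand side less left-hand side; neither kind of energy has structures of its own: structures and harmonic frequencies are those of B3LYP-D3(BJ)/def2-SVP; reaction energies are ranked with their signs, the more negative being the lower, and not ranked at 1.0 kcal/mol or less apart; what is compared throughout is the reaction energy at B3LYP-D3(BJ)/def2-SVP in the gas phase; a molecule's zero-point-corrected energy takes in, beside the electronic energy, the energy that its harmonic vibrations keep at absolute zero. For the reaction energy in electronic energy the calculation returns -47.9 kcal/mol for the methyl member and -51.4 kcal/mol for the trifluoromethyl member; the trifluoromethyl member's reaction energy is the lower of the two, by 3.5 kcal/mol. In the zero-point-corrected energy, -46.2 kcal/mol is computed as the reaction energy of the methyl member, -49.6 kcal/mol as that of the trifluoromethyl member: the trifluoromethyl member is lower in reaction energy by 3.4 kcal/mol. The difference, the trifluoromethyl member's reaction energy less the methyl member's, is what a formal exchange would cost or give: the trifluoromethyl member's reaction forwards together with the methyl member's backwards. From electronic energy to the zero-point-corrected energy, +1.7 kcal/mol is the shift of the methyl member's reaction energy and +1.8 kcal/mol that of the trifluoromethyl member's: the difference goes from -3.5 kcal/mol to -3.4 kcal/mol, a change of 0.1 kcal/mol. For 570 pairs from 412 reactions of the class, a reaction energy shifts by 1.5 kcal/mol in the median, a difference by 0.1 kcal/mol (sizes only); eight in ten differences change by 0.2 kcal/mol at most; for the 314 pairs that can be ranked in electronic energy, the ranking in the zero-point-corrected energy is the same in 288, reversed in none and too close to call in 26; that count includes this pair. Given a further pair from this class, the difference in electronic energy serves as the estimate in the zero-point-corrected energy, to within 0.2 kcal/mol eight times out of ten; of the 314 ranked pairs the ranking survives in 288; single reaction energies are shifted at least twice as much, 1.5 kcal/mol against 0.1 kcal/mol in the median; the counts compare one setting with the other and give no verdict on the harmonic treatment. Held against that rule, this pair's difference changes by 0.1 kcal/mol, within the rule's 0.2 kcal/mol; and the trifluoromethyl member keeps the lower reaction energy from electronic energy to the zero-point-corrected energy.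

How often such an estimate holds was counted on some computed cases of the class; for further cases it may hold less often.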